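`C[B-:9](C)([CH2:7][CH:3]=[CH2:1])[NH+:4]=[CH2:5]`

Reacting atoms, as drawn: B9 carries two methyl groups beside its bonds to N4 and to the allyl group at C7, and N4 bears one hydrogen and a double bond to C5, a bare methylene end. C1 is the other methylene end, on the allyl group, double-bonded to C3. The reaction: `C[B-:9](C)([CH2:7][CH:3]=[CH2:1])[NH+:4]=[CH2:5]>>C[B:9](C)[NH:4][CH2:5][CH2:1][CH:3]=[CH2:7]`.

As drawn, from left to right, this step is a transfer of the allyl group from boron to the imine carbon within the adduct of an allylborane with an imine, over a ring of six, giving an aminoborane.

Left side, `[CH2:1]=[CH:3][CH2:7][B-:9](C)(C)[NH+:4]=[CH2:5]`: one molecule, with a formal minus charge on B9 and a formal plus charge on N4. Right side, `[CH2:7]=[CH:3][CH2:1][CH2:5][NH:4][B:9](C)C`: one neutral molecule, in which N4 links the dimethylboryl group to an alkenyl chain. C1-C5 is the new bond, joining the two methylene ends. C7-B9 breaks. C3-C7 rises to a double bond, and C1-C3 drops to a single bond. N4-C5 drops to a single bond as well. In the product, C7 is the methylene end of the chain's double bond, and C5 is the chain's carbon on N4.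

Throughout this class one molecule becomes another; the two reaction energies told here are taken between the reactant and the product, each at its lowest located minimum, as the product side's energy less the reactant side's; everything here is at B3LYP-D3(BJ)/def2-SVP in the gas phase, the geometries and harmonic frequencies too. For this step the calculation gives a reaction energy of -31.8 kcal/mol in electronic energy and of -30.5 kcal/mol with zero-point energy: its correction is +1.3 kcal/mol. Zero-point energy is what vibrations hold even at absolute zero; no molecule is gained or lost here, so the correction reflects stiffer or softer vibrations, not more or fewer of them. For the 14,077 computed steps of whatever class in which one molecule becomes another, the largest with 26 non-hydrogen atoms, the middle one of the corrections is 0.0 kcal/mol; four in five stay between -0.9 kcal/mol and +1.8 kcal/mol; so a step of no known class is estimated by its electronic reaction energy unchanged, with 1.8 kcal/mol as the margin. The 42 steps counted for this class have their median correction at +1.8 kcal/mol, and four in five of the corrections lie between +1.4 kcal/mol and +2.2 kcal/mol; this step lies under that range. Knowing the class sharpens the estimate: add 1.8 kcal/mol to the electronic reaction energy of a further step to reach the one with zero-point energy, margin 0.4 kcal/mol (how far that range reaches from its median); both margins are on the correction between the two kinds of energy, neither on the level's own error. On this step the coarser rule adds nothing: -31.8 kcal/mol against -30.5 kcal/mol computed, 1.3 kcal/mol apart, inside the coarser rule's margin of 1.8 kcal/mol. By the class's rule the estimate is -31.8 kcal/mol plus 1.8 kcal/mol, or -30.0 kcal/mol: a gap of 0.5 kcal/mol to the computed -30.5 kcal/mol, outside that rule's margin of 0.4 kcal/mol; of the two the class's rule lands nearer.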